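Let us start with what the forecaster has on the board: the two structures, the bond that forms, the level and the medium. It has nothing from the calculation itself, neither an energy nor a length. Here is the step as drawn: `c1coc(-c2cnc[c:8]([N:5]=[N+:2]=[N-:4])[n:6]2)c1>>c1coc(-c2cnc[c:8]3[n:5][n:2][n:4][n:6]23)c1`. As drawn, from left to right, this step is an azide-tetrazole ring closure.

Reading the left side, we see a six-membered ring with two nitrogens, a furan ring on one carbon and an azide chain on another. The chain runs from C8 through N5 and N2 to the terminal N4, and C8 is bonded to the ring nitrogen N6. The furan ring stands on the other carbon next to N6. On the way to the right side, N6-N4 forms. The product therefore carries a five-membered ring fused to the six-membered one, and the plus and minus drawn on N2 and N4 are gone.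

The forecaster reasoned that the lone pair of N6 would attack N4, and that the azide would bend away from its linear shape. Bending the azide was thought to be the main cost of reaching the transition state. The forecaster judged that the electron-poor ring should weaken N6 as a nucleophile and raise the barrier, and that the furan ring should give some of that back. It also reasoned that the framework would hold the two reacting atoms close, and that this should ease the closure. The forecaster expected a long forming bond at the transition state, since the azide would need to bend only partway before N6 could begin to engage. It expected a central transition state, with the azide clearly bent and the new bond still unfinished.

Now we turn to the energies. Here the level is ωB97M-V/def2-TZVP//B3LYP-D3(BJ)/def2-SVP in the gas phase, energies are told in electronic energy with zero-point energy and a barrier is measured from the reactant at its lowest located minimum, save where something else is named. For the climb from the azide to the saddle point, the calculation gives a 20.3 kcal/mol barrier above the reactant at its lowest located minimum, in electronic energy with zero-point energy at ωB97M-V/def2-TZVP//B3LYP-D3(BJ)/def2-SVP in the gas phase. The blind forecast of 19.0 kcal/mol for the barrier in electronic energy with zero-point energy above the reactant at its lowest located minimum at ωB97M-V/def2-TZVP//B3LYP-D3(BJ)/def2-SVP in the gas phase turned out 1.3 kcal/mol too low, which counts as a hit. For the whole step we note a reaction energy of -1.3 kcal/mol between the reactant and the product, each at its lowest located minimum, in electronic energy with zero-point energy at ωB97M-V/def2-TZVP//B3LYP-D3(BJ)/def2-SVP in the gas phase.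

What does the saddle point look like? The optimised structure has N6-N4 at 1.95 Å at the transition state. The forecast of 2.00 Å for N6-N4 turned out 0.05 Å too long, which counts as a hit. The closed ring then has N6-N4 at 1.35 Å at the product end of the path.

Next we look at the electrons. The charges are IAO charges and the bond orders are of Wiberg's kind, in the IAO basis, at B3LYP-D3(BJ)/def2-SVP. At the saddle point we find N6-N4 with a bond order of 0.48 at the transition state, beside C8-N5 with a bond order of 1.20 and N2-N4 with a bond order of 2.07. For one of the two atoms that meet, we write N6 with a charge of -0.31 e at the reactant end of the path and N6 with a charge of -0.17 e at the transition state. For its partner, we write N4 with a charge of -0.13 e at the reactant end of the path and N4 with a charge of -0.08 e at the transition state.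

How far has the closure come? N6-N4 has covered 38% of the way to its product bond order. Along the path the bonds change in one stage. On the position of the transition state, the blind forecast that the transition state would be central does not hold: this is an early transition state.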